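`C/[C:6](N)=[N:5]\[CH2:3][OH:4]`

Let us begin with what sits on the atoms in question. C6 carries a methyl group and an amino group, and a double bond joins it to N5. N5 is joined by a single bond to the methylene carbon C3, and C3 carries the hydroxyl group with its oxygen O4. We write the whole step on the board: `C/[C:6](N)=[N:5]\[CH2:3][OH:4]>>C[C:6](N)([N:5]=[CH2:3])[OH:4]`.

Now we read the two sides against each other. On the right, C6 carries four groups: the methyl group, the amino group, the hydroxyl group and N5. C3 is left as a methylene end with a double bond to N5. Neither side bears a formal charge, and the methyl and amino groups stay on C6 throughout, so our attention can stay on four atoms. C6-O4 forms and C3-O4 breaks. C6-N5 drops to a single bond, and C3-N5 rises to a double bond. At the transition state the reacting atoms C3, N5, C6 and O4 form a ring of four atoms.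

What would we expect from these drawings alone? The forecaster reasoned that a four-membered ring around a migrating oxygen would be hard to reach. Help from the amidine electrons should ease that climb only in part. The forecaster argued that the reactant would keep a conjugated carbon-nitrogen double bond with its amino donor, while the product would have a saturated carbon and an unconjugated imine. The step should therefore be endothermic, and the transition state should sit late, with a likeness to the product. The forecaster reasoned that C3-O4 should stretch first so that the oxygen could swing toward C6, and it expected breaking to run ahead of forming. The forecaster pictured the oxygen transfer and the double-bond shift as one continuous motion through one transition state. The path should then run in one stage, with no intermediate.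

Now we walk the path, and we fix our terms before we set off: the level is B3LYP-D3(BJ)/def2-SVP in the gas phase and the energies are given in electronic energy, unless something else is named; a barrier is counted from the minimum at the reactant end of the path. By bond order is meant the Wiberg bond order in the IAO basis.

The atom to watch is O4, and what we read at each stop is its distance and bond order to each of its two carbons. Let us stop partway up the climb. At 25% of the stretch of the path in which the bonds change the electronic energy at B3LYP-D3(BJ)/def2-SVP in the gas phase is 50.6 kcal/mol above the minimum at the reactant end of the path, with C6-O4 at 2.20 Å (bond order 0.15), C3-O4 at 1.85 Å (0.68).

Where, then, is the top? The transition state comes at 44% of the stretch of the path in which the bonds change. And how high is it? At that saddle point the climb comes to a barrier of 58.7 kcal/mol in electronic energy above the minimum at the reactant end of the path at B3LYP-D3(BJ)/def2-SVP in the gas phase. Beside it stands a barrier of 59.8 kcal/mol in electronic energy above the minimum at the reactant end of the path at ωB97M-V/def2-TZVP//B3LYP-D3(BJ)/def2-SVP in the gas phase.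

Let us take stock of the height: the blind forecast of 42.0 kcal/mol for the barrier in electronic energy above the minimum at the reactant end of the path at B3LYP-D3(BJ)/def2-SVP in the gas phase was 16.7 kcal/mol too low. The blind forecast that the transition state would be late does not hold: judged by how far the bond changes have come, the transition state is central.

Do the two carbon-oxygen bonds change together or one after the other? The forecast that C3-O4 would change before C6-O4 along the path has the numbers leaning its way: they put C3-O4 ahead, though not by enough on every measure for a firm call. And what is the overall form of the path, seen from one end to the other? The forecast that the path would run in one stage holds: the path has a single stage.

We have one more stop to make, on the far side of the saddle point, and we look at the same two contacts of O4 once again. At 77% of the stretch of the path in which the bonds change the electronic energy at B3LYP-D3(BJ)/def2-SVP in the gas phase is 39.9 kcal/mol above the minimum at the reactant end of the path, with C6-O4 at 1.78 Å (bond order 0.67), C3-O4 at 2.34 Å (0.08). At 77% of that stretch the path is not yet at its end: the energy there lies 30.6 kcal/mol above the minimum at the product end of the path. Across the whole step the calculation gives a reaction energy of 9.3 kcal/mol in electronic energy between the minima at the two ends of the path at B3LYP-D3(BJ)/def2-SVP in the gas phase.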